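Whoever forecasts this step blind has the drawn structures, the bonds that change, the level and the medium, and holds no number of the calculation: no energy, no length, no bond order. The reaction as drawn is `CC[C:1](/[CH:3]=[N:7]/c1cccnc1)=[N+:4]=[N-:8]>>CC[c:1]1[cH:3][n:7](-c2cccnc2)[n:8][n:4]1`. As drawn, from left to right, this step is a ring closure of an alpha-diazoimine to a 1,2,3-triazole.

On the left stands an open chain. C1 bears the ethyl group and is joined to C3 on one side and to the diazo unit on the other. N4 is the inner nitrogen of that unit and carries the formal positive charge, and N8 is its terminal nitrogen and carries the formal negative charge. C3 bears one hydrogen and is double-bonded to N7, and N7 bears a pyridine ring through the carbon at its third position. The product on the right holds a five-membered ring with three nitrogens in a row. The ethyl group stays on C1, the pyridine ring stays on N7, and C3 keeps its hydrogen. One bond forms as drawn, N7-N8, and it closes the ring. No bond breaks as drawn. In a drawing of the ring with localised bonds, C3-C1 gains double-bond character, and N7-C3 and C1-N4 each drop to a single bond.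

The forecaster reasoned that a high-energy diazo group was giving way to an aromatic ring. The step should therefore be strongly downhill. The forecaster concluded that such a driving force should bring the saddle point early, with the new bond still long and the ring only loosely closed. The forecaster pictured a pericyclic electron push around the chain, not a polar attack. The main cost should be the rotation of the imine into a ring-like arrangement and the bending of the diazo unit. The ethyl group on C1 should hinder nothing. The forecaster argued that the pyridine ring on N7 would withdraw electrons and would make the lone pair on N7 slightly less available. That should raise the barrier a little, and the conjugation of the same ring with the product ring should keep the effect small. The forecaster inferred a value for the barrier from these costs. The forecaster judged that N7 and N8 would start widely separated in the reactive arrangement of the chain and would close to an ordinary nitrogen-nitrogen distance in the product. An early saddle point should leave a clear residual separation between them, and the forecaster derived its value for N7-N8 from that.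

The path runs in one stage. For the energies, the setting, unless another is named: electronic energy, M06-2X/def2-TZVP//B3LYP-D3(BJ)/def2-SVP, the gas phase, with a barrier measured from the minimum at the reactant end of the path. The step as a whole comes out with a reaction energy of -22.2 kcal/mol at M06-2X/def2-TZVP//B3LYP-D3(BJ)/def2-SVP in the gas phase, in electronic energy, between the minima at the two ends of the path. Two continuum media offer a check on the climb to the saddle point. Going from the gas phase to the SMD (solvation model based on density) continuum model of toluene at B3LYP-D3(BJ)/def2-SVP, in electronic energy, moves the barrier, counted from the minimum at the reactant end of the path, by 0.2 kcal/mol: the two values count as about the same. Going from the gas phase to the SMD (solvation model based on density) continuum model of acetonitrile at B3LYP-D3(BJ)/def2-SVP, in electronic energy, moves the barrier, counted from the minimum at the reactant end of the path, by 0.3 kcal/mol: the two values count as about the same. Turning to the choice of functional and basis set, the barrier in electronic energy above the minimum at the reactant end of the path in the gas phase, always with the saddle point and the minima on both sides as optimised at B3LYP-D3(BJ)/def2-SVP, comes to 7.1 kcal/mol at B3LYP-D3(BJ)/def2-SVP, 10.0 kcal/mol at M06-2X/6-31G(d), 9.2 kcal/mol at ωB97M-V/def2-TZVP, 9.9 kcal/mol at ωB97X-D/def2-TZVP and 11.5 kcal/mol at M06-2X/def2-TZVP. The blind forecast of 13.0 kcal/mol for the barrier in electronic energy above the minimum at the reactant end of the path at M06-2X/def2-TZVP//B3LYP-D3(BJ)/def2-SVP in the gas phase was 1.5 kcal/mol too high, which counts as a hit.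

Next comes the geometry of the new bond. The closed ring has N7-N8 measuring 1.35 Å at the product end of the path. On the way there the optimised structure has N7-N8 measuring 2.29 Å at the transition state. The forecast of 2.10 Å for N7-N8 was 0.19 Å too short.

By bond order is meant the Wiberg bond order in the IAO basis, by charge the IAO charge, at B3LYP-D3(BJ)/def2-SVP. The two atoms of the new bond are N7 and N8. The charges run from N7 with a charge of -0.31 e at the reactant end of the path to N7 with a charge of -0.27 e at the transition state. The same two points of the path give N8 with a charge of -0.08 e at the reactant end of the path and N8 with a charge of -0.04 e at the transition state.

How far the bonds have come is the remaining question. The new bond carries an N7-N8 bond order of 0.30, and N7-N8 has covered 20% of the way to its product bond order. Around the chain stand a C3-C1 bond order of 1.24, an N7-C3 bond order of 1.62 and an N4-N8 bond order of 2.23. The blind forecast that the transition state would be early holds: the saddle point is early.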